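Student: What has to happen in `c1c(F)cccc1-n1[n:5]cc(c(c1=O)OCC)S.C([CH2:2][Br:6])=C>>c1(F)cc(-n2[n+:5]([CH2:2]C=C)cc(S)c(c2=O)OCC)ccc1.[Br-:6]`, and what is the barrier?

Tutor: Begin with the bonds. Two bonds change: N5-C2 forms and C2-Br6 breaks. The change drawn is a displacement of halide from an alkyl halide by the ring nitrogen of a pyridine-type ring.

Now look at what each partner brings to the reacting atoms. The substrate is a six-membered ring with two adjacent nitrogens. That ring also carries a carbonyl group, an ethoxy group and a thiol group. N5 has a ring carbon bearing hydrogen on one side, and on the other the ring nitrogen with the fluorophenyl group. In the allyl bromide, C2 is a methylene carbon that holds Br6 and a vinyl group. In the product, N5 bears a formal positive charge, and Br6 is a bromide ion.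

That leaves several open questions. How long are the two changing bonds at the saddle point? How do the three reacting atoms line up there? Which partner gives up charge to the other? And what is the barrier?

Take the lengths, and keep two reference values beside them. The calculated structures supply C2-Br6 measuring 1.96 Å in the path's first minimum and N5-C2 measuring 1.49 Å at the product end of the path. At the saddle point, the computed structure has lengths of 1.80 Å for N5-C2 and 2.72 Å for C2-Br6 at the saddle point. For the three atoms, the computed geometry gives N5-C2-Br6 at 166° at the saddle.

For what comes next, charges and Wiberg bond orders were taken from GFN2-xTB. What are the bond orders of N5-C2 and C2-Br6 at the saddle? This structure carries a bond order of 0.53 for N5-C2 at the transition state, beside a bond order of 0.26 for C2-Br6.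

Which way does charge go between the partners? In the calculation, the substrate has given up charge at the saddle point, and the allyl bromide has taken up charge at the saddle point.

Now for your second question, the height. Here, counting starts at the separated molecules, in gas-phase free energy (low modes treated after Grimme, 1 atm and 298 K), if nothing else is said. A neural network potential named OrbMol v2 provided both energies and geometries. The step comes out with a barrier of 49.6 kcal/mol. One initial conformer lies behind the barrier. The potential mimics ωB97M-V with def2-TZVPD.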